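The bonds to be made and broken can be read off `C[C:5]#[C:3]C.N#CC[S:4][OH:1]>>C/[CH:5]=[C:3](\C)[S@@:4](CC#N)=[O:1]`: C5-H1 and C3-S4 form, and O1-H1 breaks. Look at the partners. On the left, C3 and C5 are the two alkyne carbons, each carrying a methyl group. S4 holds O1, which in turn holds H1, and S4 also carries a methylene group bearing the cyano group. On the right, S4 is bonded to C3, O1 is doubly bonded to S4, and the former H1 sits on C5. C5-C3 is drawn triple on the left and double on the right.

As drawn, from left to right, this step is a syn addition of a sulfenic acid to an alkyne over five centres, giving the vinyl sulfoxide.

How high is the barrier of this step? Is that one number or several? And when you quote it, which kind of energy, which level and which medium do you mean? Let us fix a starting point. Here the level is ωB97M-V/def2-TZVP//B3LYP-D3(BJ)/def2-SVP in the gas phase, energies are told in electronic energy and a barrier is measured from the separated molecules, save where something else is named. The calculation gives a barrier of 18.4 kcal/mol above the separated molecules, in electronic energy at ωB97M-V/def2-TZVP//B3LYP-D3(BJ)/def2-SVP in the gas phase.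

Now walk through the kinds of energy for this one saddle point. What does zero-point energy do? Taking it into the count, you reach a barrier of 16.8 kcal/mol above the separated molecules, in electronic energy with zero-point energy at ωB97M-V/def2-TZVP//B3LYP-D3(BJ)/def2-SVP in the gas phase. The next kind is enthalpy, and there you find a barrier of 16.2 kcal/mol above the separated molecules, in enthalpy at ωB97M-V/def2-TZVP//B3LYP-D3(BJ)/def2-SVP in the gas phase. Go over to free energy and you meet a barrier of 28.8 kcal/mol above the separated molecules, in free energy (harmonic, 1 atm) at ωB97M-V/def2-TZVP//B3LYP-D3(BJ)/def2-SVP in the gas phase.

What are low modes after Grimme? Each vibration gets an entropy between that of a harmonic oscillator and that of a free rotor, the softer the vibration the closer to the rotor, while zero-point energy and enthalpy stay harmonic. With that treatment you read a barrier of 28.8 kcal/mol above the separated molecules, in free energy (low modes after Grimme, 1 atm) at ωB97M-V/def2-TZVP//B3LYP-D3(BJ)/def2-SVP in the gas phase.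

And the standard state? For the harmonic count, the alternative state brings a barrier of 26.9 kcal/mol above the separated molecules, in free energy (harmonic, 1 M) at ωB97M-V/def2-TZVP//B3LYP-D3(BJ)/def2-SVP in the gas phase. For the Grimme count, you get a barrier of 26.9 kcal/mol above the separated molecules, in free energy (low modes after Grimme, 1 M) at ωB97M-V/def2-TZVP//B3LYP-D3(BJ)/def2-SVP in the gas phase.

What happens when you hold the geometries and change the level? Keeping the structures of the saddle point and of the minima on both sides as B3LYP-D3(BJ)/def2-SVP gave them, the barrier in electronic energy above the separated molecules in the gas phase is 12.1 kcal/mol at B3LYP-D3(BJ)/def2-SVP, 21.3 kcal/mol at M06-2X/6-311+G(d,p), 19.8 kcal/mol at M06-2X/def2-TZVP, 17.6 kcal/mol at ωB97X-D/def2-SVP and 18.4 kcal/mol at ωB97M-V/def2-TZVP.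

Where does each stand against the geometry's own level? First, set against B3LYP-D3(BJ)/def2-SVP, ωB97X-D/def2-SVP//B3LYP-D3(BJ)/def2-SVP raises the barrier, counted from the separated molecules, by 5.5 kcal/mol; both barriers are in electronic energy in the gas phase. Next, set against B3LYP-D3(BJ)/def2-SVP, M06-2X/def2-TZVP//B3LYP-D3(BJ)/def2-SVP raises the barrier, counted from the separated molecules, by 7.7 kcal/mol; both barriers are in electronic energy in the gas phase. Then, set against B3LYP-D3(BJ)/def2-SVP, M06-2X/6-311+G(d,p)//B3LYP-D3(BJ)/def2-SVP raises the barrier, counted from the separated molecules, by 9.2 kcal/mol; both barriers are in electronic energy in the gas phase.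

What does a surrounding continuum do? Going from the gas phase to a conductor-like polarizable continuum model of toluene at B3LYP-D3(BJ)/def2-SVP, in electronic energy, raises the barrier, counted from the separated molecules, by 1.2 kcal/mol, and going from the gas phase to the SMD (solvation model based on density) continuum model of toluene at B3LYP-D3(BJ)/def2-SVP, in electronic energy, raises the barrier, counted from the separated molecules, by 1.8 kcal/mol. Next, going from the gas phase to a conductor-like polarizable continuum model of acetonitrile at B3LYP-D3(BJ)/def2-SVP, in electronic energy, raises the barrier, counted from the separated molecules, by 1.9 kcal/mol, and going from the gas phase to the SMD (solvation model based on density) continuum model of acetonitrile at B3LYP-D3(BJ)/def2-SVP, in electronic energy, raises the barrier, counted from the separated molecules, by 2.4 kcal/mol.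

Where does the step lead? The step has a -11.2 kcal/mol reaction energy between the minima at the two ends of the path, in electronic energy at B3LYP-D3(BJ)/def2-SVP in the gas phase. It also has a -18.3 kcal/mol reaction energy between the minima at the two ends of the path, in electronic energy at ωB97M-V/def2-TZVP//B3LYP-D3(BJ)/def2-SVP in the gas phase.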